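Which bonds have to be made, and which broken, in `c1cc([C:1]#[N+:4][S-:5])ccc1C1CC1.Cl[C:8]#[CH:7]>>Cl[c:8]1[s:5][n:4][c:1](-c2ccc(C3CC3)cc2)[cH:7]1`?

As drawn, from left to right, this step is a 1,3-dipolar cycloaddition of a nitrile sulfide to an alkyne.

Two bonds form, C1-C7 and S5-C8, and no bond breaks as drawn. C1-N4 is drawn as a triple bond on the left and stands as a ring bond on the right. C7-C8 is likewise a triple bond on the left and a ring bond on the right.

What are the two molecules on the left? One is the nitrile sulfide, a three-atom chain of carbon C1, nitrogen N4 and sulfur S5, with a positive formal charge on N4 and a negative formal charge on S5. The other is chloroacetylene, a molecule with just two carbons, C7 and C8, joined by the triple bond.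

What sits at the reacting atoms? C1 carries a phenyl ring, and that ring has a cyclopropyl group at its para position. S5 is a chain end, bonded to N4 alone. C7, the partner of C1, bears hydrogen. C8, the partner of S5, bears chlorine.

What stands on the right? There is one molecule, an isothiazole, and it has no formal charges. Its five-membered ring holds a sulfur and a nitrogen as neighbours, along with three carbons. Going round from sulfur, the ring reads S5, N4, C1, C7, C8.

One set of geometries, optimised at B3LYP-D3(BJ)/def2-SVP, serves both levels; all energies are electronic energies in the gas phase; by reaction energy is meant the difference between the separate, relaxed molecules of the two sides.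

This step's reaction energy is -83.5 kcal/mol at B3LYP-D3(BJ)/def2-SVP and -89.8 kcal/mol at ωB97M-V/def2-TZVP: the reaction energy shifts by -6.3 kcal/mol.

For this class (396 counted steps), the median shift is -6.5 kcal/mol and eight of ten fall between -8.3 kcal/mol and -4.7 kcal/mol; this step, one of those counted, lies inside that span.

For a further step of this class, its reaction energy at B3LYP-D3(BJ)/def2-SVP less 6.5 kcal/mol stands for the one at ωB97M-V/def2-TZVP, usually to within 1.8 kcal/mol (how far that span reaches from its median); the margin tells how well the one level can stand in for the other in this class, not how accurate either is.

This step by the rule: -83.5 kcal/mol less 6.5 kcal/mol comes to -90.0 kcal/mol; at ωB97M-V/def2-TZVP the calculation gives -89.8 kcal/mol; the difference, 0.2 kcal/mol, is inside the margin.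

How often such an estimate holds was counted on some computed cases of the class; for further cases it may hold less often.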